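The oxazol-2-yl member: `CC(=O)/[CH:3]=[N+:2](/C)[O-:8].c1coc([C:1]#[CH:9])n1>>CC(=O)[C@H:3]1[N:2](C)[O:8][CH:9]=[C:1]1c1ncco1`

The cyanomethyl member: `CC(=O)/[CH:3]=[N+:2](/C)[O-:8].N#CC[C:1]#[CH:9]>>CC(=O)[C@@H:3]1[N:2](C)[O:8][CH:9]=[C:1]1CC#N`

The two reactions shown share their class: either one, taken from left to right as drawn, is a 1,3-dipolar cycloaddition of a nitrone to an alkyne.

One group is swapped between the two drawings: the oxazol-2-yl member has an oxazol-2-yl ring on C1, and the cyanomethyl member has a cyanomethyl group there. On the left-hand side of each reaction stand two molecules. One is the nitrone, the same in both members, with an acetyl group on C3, a methyl group on N2, a double bond C3-N2, and O8 on N2; N2 carries a formal positive charge and O8 a formal negative one. The other is the alkyne, with C9 at its open end, carrying a hydrogen, and C1 triple-bonded to C9. On the right-hand side stands one molecule, with a five-membered ring of C3, N2, O8, C9 and C1. The new bonds are C3-C1 and O8-C9. C3-N2 drops to a single bond, C1-C9 is double on the right, and both formal charges are gone. The changed group sits directly on C1 on both sides, so it stands on an atom whose bonds change. The oxazole ring joins C1 through its carbon between oxygen and nitrogen; the cyanomethyl group joins C1 through a methylene carbon that bears the cyano group.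

A difference of 1.0 kcal/mol or less is too close to call; above that, the lower reaction energy is the more negative or less positive one; gas phase and electronic energy are common to the four reaction energies; at neither level is a structure relaxed again: reactants and products stand as optimised at B3LYP-D3(BJ)/def2-SVP; for both members the reaction energy is taken between the separate, relaxed molecules of the two sides, right-hand side less left-hand side.

At B3LYP-D3(BJ)/def2-SVP, -53.1 kcal/mol is computed as the reaction energy of the oxazol-2-yl member, -50.7 kcal/mol as that of the cyanomethyl member; the difference comes to 2.4 kcal/mol, and the lower value belongs to the oxazol-2-yl member.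

At ωB97M-V/def2-TZVP the reaction energy of the oxazol-2-yl member is -54.8 kcal/mol and that of the cyanomethyl member -52.9 kcal/mol, so that the oxazol-2-yl member lies 1.9 kcal/mol lower.

Subtracting the oxazol-2-yl member's reaction energy from the cyanomethyl member's gives the energy of a formal exchange: the cyanomethyl member's reaction forwards, the oxazol-2-yl member's backwards.

The oxazol-2-yl member's reaction energy shifts by -1.7 kcal/mol between B3LYP-D3(BJ)/def2-SVP and ωB97M-V/def2-TZVP; the cyanomethyl member's shifts by -2.2 kcal/mol; that takes the difference from +2.4 kcal/mol to +1.9 kcal/mol: a change of 0.5 kcal/mol.

For this class the count runs over 474 pairs, which draw on 451 reactions: a pair's difference changes by a median of 0.7 kcal/mol, against 1.0 kcal/mol for a reaction energy alone, both as sizes; in eight pairs out of ten the change is 1.9 kcal/mol or less; ranking is possible at B3LYP-D3(BJ)/def2-SVP for 310 pairs: at ωB97M-V/def2-TZVP the ranking comes out the same in 280, opposite in 1, too close to call in 29; this pair is one of the pairs counted for the class.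

On a further pair from this class, take the difference at ωB97M-V/def2-TZVP to be its value at B3LYP-D3(BJ)/def2-SVP: within 1.9 kcal/mol of that value eight times out of ten; the lower member stays the lower in 280 of 310 pairs that can be ranked; one reaction energy alone shifts by 1.0 kcal/mol in the median, more than the 0.7 kcal/mol of a difference but short of double; agreement between the two settings is counted; the accuracy of either level is a separate matter.

The rule, applied to this pair, misses by 0.5 kcal/mol, within the 1.9 kcal/mol allowed; the oxazol-2-yl member stays the lower member, at B3LYP-D3(BJ)/def2-SVP and at ωB97M-V/def2-TZVP.

How often such an estimate holds was counted on some computed cases of the class; for further cases it may hold less often.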